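`Cl/[CH:2]=[CH:9]/[CH:8]=[CH2:6].CO/[CH:4]=[CH:7]/C=O`

One group changes, and I start there. The diene `C=C/C=C/Cl` is common to both reactions. The partner holds a formyl group on C7 in both. On C4 it holds a methoxy group in `CO/C=C/C=O` and a trifluoromethyl group in `O=C/C=C/C(F)(F)F`. Nothing else differs.

Where does that group sit? I read the reaction: `Cl/[CH:2]=[CH:9]/[CH:8]=[CH2:6].CO/[CH:4]=[CH:7]/C=O>>CO[C@H:4]1[C@H:2](Cl)[CH:9]=[CH:8][CH2:6][C@@H:7]1C=O`. C2-C4 forms. C6-C7 forms in the same step. C4 is a reacting atom, then, and the group sits directly on an atom that gains a bond. C4 is bonded to C7, and C7 gains a bond as well.

I write down what is open. How high is the barrier with each group? Does the bond at C4 respond to the swap? Does the bond at C7 respond? How evenly do the two new bonds come in? Where does each reaction end?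

The barrier comes next. The level is ωB97M-V/def2-TZVP//B3LYP-D3(BJ)/def2-SVP in the gas phase and the energies are given in electronic energy, unless something else is named; a barrier is counted from the separated molecules. In the calculation, from the trifluoromethyl member to the methoxy member the barrier in electronic energy above the separated molecules at ωB97M-V/def2-TZVP//B3LYP-D3(BJ)/def2-SVP in the gas phase goes up by 7.2 kcal/mol, from 16.3 kcal/mol to 23.5 kcal/mol.

I turn to the transition state of each member. The bond orders are of Wiberg's kind, in the IAO basis, at B3LYP-D3(BJ)/def2-SVP. How far along is the step there? The transition state is early in both members.

I take C2-C4 now, the bond on the changed atom. The two members are about the same in the mean share of their change in bond order that the two forming bonds have made and the share of its change in bond order that C2-C4 has made, all at the transition state. I note that and move on.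

Next I ask about C6-C7, the new bond at the other carbon of the partner's double bond. Does this bond show a difference? The share of its change in bond order that C6-C7 has made at the transition state of the trifluoromethyl member, 29%, is smaller than that at the transition state of the methoxy member, 35%.

Then the evenness of the change. I need one number per member for that. The synchronicity at the transition state of the trifluoromethyl member, 0.88, is smaller than that at the transition state of the methoxy member, 0.95.

Now the end of the path. Each product is a six-membered ring. C8-C9 rises to a double bond. C7-C4, C2-C9 and C6-C8 drop to single bonds. The chlorine stays on C2, and the changed group stays on C4. How do the two reactions compare from start to finish? Computed side by side, the reaction energy in electronic energy between the separate, relaxed molecules of the two sides at ωB97M-V/def2-TZVP//B3LYP-D3(BJ)/def2-SVP in the gas phase for the trifluoromethyl member, -46.3 kcal/mol, is lower than that for the methoxy member, -37.5 kcal/mol.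

I take one last look at the barriers, on the energies of the geometry optimisation itself. There, the barrier in electronic energy above the separated molecules at B3LYP-D3(BJ)/def2-SVP in the gas phase for the methoxy member, 16.2 kcal/mol, is higher than that for the trifluoromethyl member, 8.5 kcal/mol.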